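Start with what the drawing itself allows: `CC(=O)c1ccc([C:6]2=[CH:8][C:5](=O)[C@H:1]2C)cc1` is a four-membered ring of C1, C5, C8 and C6. C5 carries the carbonyl oxygen. C1 is bonded to both C5 and C6, and it bears a methyl group and one hydrogen. C8 carries one hydrogen and is doubly bonded to C6. C6 holds a phenyl ring with an acetyl group para to that bond.

Which bonds have to change? The step in question is `CC(=O)c1ccc([C:6]2=[CH:8][C:5](=O)[C@H:1]2C)cc1>>CC(=O)c1ccc(/[C:6]([CH:8]=[C:5]=O)=[CH:1]/C)cc1`. The C5-C1 bond breaks and the ring opens. C6-C1 rises to a double bond, C5-C8 rises to a double bond, and C8-C6 drops to a single bond. C5 ends as the middle carbon of a ketene arm.

Is there a fork at all? The C5-C1 bond breaks on both paths. The fork lies in the geometry of the new double bond, and each path goes by the name of its alkene. The E-alkene path ends in `C/C=C(\C=C=O)c1ccc(C(C)=O)cc1`. The Z-alkene path is `CC(=O)c1ccc([C:6]2=[CH:8][C:5](=O)[C@@H:1]2C)cc1>>CC(=O)c1ccc(/[C:6]([CH:8]=[C:5]=O)=[CH:1]\C)cc1`, and it ends in `C/C=C(/C=C=O)c1ccc(C(C)=O)cc1`. The reactants drawn for the two paths are mirror images, but either enantiomer can take either path. In the E-alkene the methyl group stands on the same side of the double bond as the ketene arm, and in the Z-alkene on the same side as the aryl ring.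

What could separate two paths that share their bonds? The forecaster reasoned that they would differ in the sense in which C1 rotates. The forecaster pictured the methyl group swinging inward toward C8 on the E-alkene path and outward on the Z-alkene path. The forecaster argued that an inward methyl group would press its filled orbitals against the filled, breaking sigma orbital. It reasoned that the same group would also be pushed toward the ketene arm. Outward rotation should escape both penalties. The forecaster thought that the aryl ring could twist away from a methyl group turning outward. The forecaster expected that the Z-alkene path would have the lower barrier. It guessed the width of the gap as well.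

Heights need a convention: energies are given in electronic energy at ωB97M-V/def2-TZVP//B3LYP-D3(BJ)/def2-SVP in the gas phase, unless something else is named, and a barrier is counted from the reactant at its lowest located minimum. The order of the two paths: the blind forecast that the Z-alkene path would have the lower barrier holds: the barrier in electronic energy above the reactant at its lowest located minimum at ωB97M-V/def2-TZVP//B3LYP-D3(BJ)/def2-SVP in the gas phase on the E-alkene path, 31.4 kcal/mol, is higher than that on the Z-alkene path, 27.9 kcal/mol. The blind forecast of 3.0 kcal/mol for the gap by which the Z-alkene path would lie below the other, both barriers taken in electronic energy above the reactant at its lowest located minimum at ωB97M-V/def2-TZVP//B3LYP-D3(BJ)/def2-SVP in the gas phase, came out 0.5 kcal/mol too small, which counts as a hit.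

What separation does the calculation leave between the two saddle points? The barrier in electronic energy above the reactant at its lowest located minimum at ωB97M-V/def2-TZVP//B3LYP-D3(BJ)/def2-SVP in the gas phase of the E-alkene path lies 3.5 kcal/mol above that of the Z-alkene path. The Z-alkene path is favoured over the E-alkene path, of the paths computed.

Could that gap already be written into the two ends of the step? For the two alkenes, the reaction energy in electronic energy between the separate, relaxed molecules of the two sides at ωB97M-V/def2-TZVP//B3LYP-D3(BJ)/def2-SVP in the gas phase on the Z-alkene path, 1.4 kcal/mol, and that on the E-alkene path, 1.3 kcal/mol, are about the same.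

What of the saddle points themselves? One definition is needed here: by bond order is meant the Wiberg bond order in the IAO basis, by charge the IAO charge, at B3LYP-D3(BJ)/def2-SVP. Where does each saddle point stand between its reactant and its alkene? The transition state is central in both paths. Do the two atoms of the breaking bond carry different charges there? The two paths are about the same in the charge on C5 and the charge on C1, all at the transition state.

One check remains: is the separation tied to the energies used so far? The geometry optimisations carry energies of their own. The barrier in electronic energy above the reactant at its lowest located minimum at B3LYP-D3(BJ)/def2-SVP in the gas phase on the Z-alkene path, 25.1 kcal/mol, is lower than that on the E-alkene path, 28.5 kcal/mol.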